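The reactant end of the path, before any bond has started to change, holds two separate molecules, and the step that joins them is `CC(=O)[N-:8]/[N+:1](C)=[N:3]/C.COC(=O)O[CH:4]=[CH2:7]>>COC(=O)O[C@@H:4]1[N:3](C)[N:1](C)[N:8](C(C)=O)[CH2:7]1`. The step drawn here, read from left to right, is a 1,3-dipolar cycloaddition of an azimine to an alkene.

The azimine is `CC(=O)[N-:8]/[N+:1](C)=[N:3]/C`, a chain of three nitrogen atoms. Its central atom, N1, carries a formal positive charge and a methyl group. A double bond joins N1 to N3, which carries another methyl group. A single bond joins N1 to N8, which carries a formal negative charge and an acetyl group, attached through its carbonyl carbon. N3 and N8 are the two ends of the chain, and each of them gains a new bond to carbon in this step.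

The alkene is `COC(=O)O[CH:4]=[CH2:7]`. Its double bond runs between C4 and C7. C4 carries one hydrogen and the oxygen of a methyl carbonate group, while C7 is a methylene end with two hydrogens and no other substituent. Both partners differ at their two ends. The pairing drawn here puts the methyl-bearing end N3 on the oxygen-bearing C4, and the acetyl-bearing end N8 on the methylene end C7.

Two bonds form: N3-C4 and N8-C7. N3-N1 drops to a single bond, and C4-C7 drops to a single bond. As drawn, no bond breaks, and the two partners end up as one molecule with no atom gained or removed. The formal charges on N1 and N8 are gone from the drawn product.

The product `COC(=O)O[C@H:4]1[CH2:7][N:8](C(C)=O)[N:1](C)[N:3]1C` is a saturated five-membered ring of three nitrogen atoms and two carbon atoms. Going round it, the atoms stand in the sequence C4, N3, N1, N8, C7, and the ring closes back at C4. Each nitrogen keeps its substituent: a methyl group on N3, a methyl group on N1 and an acetyl group on N8. C4 keeps its hydrogen and the carbonate oxygen and is a stereocentre as drawn, and C7 is a ring methylene. The transition state between the two ends of the path has the exo shape.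

Energies are electronic, at B3LYP-D3(BJ)/def2-SVP in the gas phase, counted from the complex of the two partners; how far a bond has come means the share made of its change in Wiberg bond order between the path's two ends. This step's barrier is 15.1 kcal/mol and its reaction energy -33.3 kcal/mol. At the saddle point N3-C4 measures 2.04 Å (bond order 0.43) and N8-C7 measures 2.12 Å (bond order 0.38). 39%: so far, on the mean, the two forming bonds have come at the saddle point; over 45 steps of the class, computed alike, the median is 39%, and the middle eight tenths run from 35% to 41%: this step lies inside that span. Of these steps the half with a reaction energy of -26.9 kcal/mol or under has its saddle points at a median of 38%, the other half at 40%: in this class the bonds have come less far at the saddle points of the more downhill steps; this step is of the more downhill half. Its class beside two others computed alike, in the order of their median reaction energies; each gives that median and the median of how far the bonds have come at the saddle points: an epoxidation of an alkene by a peracid (the Prilezhaev reaction), 120 steps: -52.6 kcal/mol, 28%; this step's class, 45 steps: -26.9 kcal/mol, 39%; a Nazarov cyclisation, 34 steps: -2.8 kcal/mol, 45%. A next step of this step's class has 4 points to allow for around the class's median: eight of ten or more of its steps keep within that; less far the more downhill that next step is.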